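I start with the drawing. The diene `[CH2:4]=[CH:5]/[CH:8]=[CH:6]/C` has a methyl group on C6 and a bare methylene end at C4. In one member its partner is the aldehyde `[O:2]=[CH:9]c1ccccc1Cl`, in the other the aldehyde `CCC[CH:9]=[O:2]`. The carbonyl carbon C9 carries a hydrogen and the group that varies: 2-chlorophenyl or propyl. In the aryl group the chlorine sits on the ring carbon next to the one bearing C9. I write the reaction out for the 2-chlorophenyl member: `C/[CH:6]=[CH:8]/[CH:5]=[CH2:4].Clc1ccccc1[CH:9]=[O:2]>>C[C@@H:6]1[CH:8]=[CH:5][CH2:4][C@@H:9](c2ccccc2Cl)[O:2]1`. C4-C9 forms. C6-O2 forms. C9-O2, C4-C5 and C6-C8 each drop to a single bond. C5-C8 rises to a double bond. The product is a six-membered ring with one oxygen in it. So the varied group stands directly on C9, an atom that takes on a new bond.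

What would this one change do? The blind forecast worked from the structures alone. The forecaster reasoned that the propyl chain would push electron density into the carbonyl and leave it a weaker acceptor. It reasoned that the aryl ring would make the carbonyl a better acceptor and would spread the charge building at C9. The ortho chlorine should add inductive withdrawal. The forecaster thought that conjugation would stabilise the aromatic aldehyde a little, but the acceptor effect should weigh more. The forecaster expected the 2-chlorophenyl member to have the lower barrier. It guessed a definite size for the gap as well.

Here the level is ωB97M-V/def2-TZVP//B3LYP-D3(BJ)/def2-SVP in the gas phase, energies are told in electronic energy and a barrier is measured from the separated molecules, save where something else is named. The members are compared by their exo transition states, and the endo ones are left out. The blind forecast that the 2-chlorophenyl member would have the lower barrier holds: the barrier in electronic energy above the separated molecules at ωB97M-V/def2-TZVP//B3LYP-D3(BJ)/def2-SVP in the gas phase for the propyl member, 24.8 kcal/mol, is higher than that for the 2-chlorophenyl member, 22.0 kcal/mol. On the size of the gap, the blind forecast of 3.0 kcal/mol for the gap by which the 2-chlorophenyl member would lie below the other, both barriers taken in electronic energy above the separated molecules at ωB97M-V/def2-TZVP//B3LYP-D3(BJ)/def2-SVP in the gas phase, came out 0.2 kcal/mol too large, which counts as a hit. From one member to the other, the barrier in electronic energy above the separated molecules at ωB97M-V/def2-TZVP//B3LYP-D3(BJ)/def2-SVP in the gas phase of the propyl member lies 2.8 kcal/mol above that of the 2-chlorophenyl member.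

Now I look at each transition state. Charges are IAO charges and bond orders are Wiberg bond orders in the IAO basis, at B3LYP-D3(BJ)/def2-SVP. The change sits on C9. I ask about that carbon next. The charge on C9 at the transition state of the 2-chlorophenyl member, 0.14 e, is more negative than that at the transition state of the propyl member, 0.17 e.

Then I take the two forming bonds, C4-C9 and C6-O2. How evenly do they change? The synchronicity at the transition state of the 2-chlorophenyl member, 0.92, is larger than that at the transition state of the propyl member, 0.82. I check the remaining measures at the saddle point. The two members are about the same in the mean share of their change in bond order that the two forming bonds have made, the charge on C4, the charge on C6 and the charge on O2, all at the transition state. And its place on the path? The transition state is central in both members.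

Where does the step end? The reaction energy in electronic energy between the separate, relaxed molecules of the two sides at ωB97M-V/def2-TZVP//B3LYP-D3(BJ)/def2-SVP in the gas phase for the 2-chlorophenyl member, -26.8 kcal/mol, and that for the propyl member, -27.0 kcal/mol, are about the same.

I go back to the barriers once more, at the level of the geometries. The barrier in electronic energy above the separated molecules at B3LYP-D3(BJ)/def2-SVP in the gas phase for the 2-chlorophenyl member, 17.1 kcal/mol, is lower than that for the propyl member, 20.3 kcal/mol.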